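In `C[N-:6][N+:7]#[C:4]C(F)(F)F` the carbon C4 carries a trifluoromethyl group and is drawn with a triple bond to N7, which bears a formal positive charge. N7 is joined to N6, which bears a formal negative charge and a methyl group. In `CC[C:2](C)=[CH2:9]` the two alkene carbons differ in what they carry. C9 is a methylene end with two hydrogens, whereas C2 holds a methyl group and an ethyl group.

The product `CC[C@:2]1(C)[N:6](C)[N:7]=[C:4](C(F)(F)F)[CH2:9]1` is a ring of five atoms as drawn. To reach it, C4-C9 forms and N6-C2 forms. C4-N7 drops to a double bond and C9-C2 drops to a single bond. The methylene end is thus joined to the carbon with the trifluoromethyl group, and the carbon with two alkyl groups is joined to the nitrogen with the methyl group. At the transition state the reacting atoms form a ring of five atoms.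

Several things are open. Where on the path does the transition state lie? How high is the barrier? Do the two new bonds close as a pair, or one and then the other?

Two conventions are needed to follow the path. For the energies, barriers are counted from the complex of the two partners; unless something else is named they are given in electronic energy, in the gas phase, at B3LYP-D3(BJ)/def2-SVP. For the bonds, the charges are IAO charges and the bond orders are of Wiberg's kind, in the IAO basis.

The place to look is the top of the energy profile, and there the two gaps that have to close, one between carbon and carbon, one between nitrogen and carbon. In the calculation, 23% into the stretch of the path in which the bonds change, the electronic energy at B3LYP-D3(BJ)/def2-SVP in the gas phase stands at 8.2 kcal/mol above the complex of the two partners; C4-C9 is 2.27 Å long (bond order 0.25), N6-C2 is 2.65 Å long (0.13).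

Is this point the saddle point itself? The computed path shows that the transition state lies at 23% of the stretch of the path in which the bonds change.

How high is the barrier, then? Along this path the climb comes out as an 8.2 kcal/mol barrier in electronic energy above the complex of the two partners at B3LYP-D3(BJ)/def2-SVP in the gas phase. On the same geometries, a second functional with a bigger basis yields a 10.8 kcal/mol barrier in electronic energy above the complex of the two partners at ωB97M-V/def2-TZVP//B3LYP-D3(BJ)/def2-SVP in the gas phase.

What remains is the product side of the path. The thing to watch next is each of the two new bonds by itself, its length and its bond order, beside the energy counted from the same zero. Further on, 74% into the stretch of the path in which the bonds change, the electronic energy at B3LYP-D3(BJ)/def2-SVP in the gas phase stands at 23.4 kcal/mol below the complex of the two partners; C4-C9 is 1.55 Å long (bond order 0.94), N6-C2 is 2.06 Å long (0.62).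

Is there a resting place anywhere between the two ends? According to the calculation, the path runs in one stage.

That leaves the question of sequence for the two ring-closing bonds. Where does each reach its midpoint of change? For the carbon-carbon bond, C4-C9 is half changed at 37% of the stretch of the path in which the bonds change. For the nitrogen-carbon bond, N6-C2 is half changed at 58% of that stretch.

As for the sequence itself, along the path C4-C9 changes before N6-C2.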